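`CC(C)(C)[N+:2](=[CH2:9])[O-:8].C1CC1[C:5]#[CH:7]>>CC(C)(C)[N:2]1[CH2:9][CH:7]=[C:5](C2CC2)[O:8]1`

`CC(C)(C)[N+:2](=[CH2:9])[O-:8].CC[C:5]#[CH:7]>>CC[C:5]1=[CH:7][CH2:9][N:2](C(C)(C)C)[O:8]1`

Taken from left to right as drawn, each of the two reactions is a 1,3-dipolar cycloaddition of a nitrone to an alkyne.

Same nitrone on the left in both the cyclopropyl member and the ethyl member: N2 carries the tert-butyl group and a positive formal charge, with a double bond to the methylene carbon C9 and a single bond to O8, which carries a negative formal charge. The other molecule on the left is a terminal alkyne in each case, with a triple bond between C5 and C7; C7 bears the hydrogen. On the right, each member has one neutral molecule, a five-membered ring of N2, C9, C7, C5 and O8. Two bonds form, for both members alike: C9-C7 and O8-C5. C9-N2 drops to a single bond. C7-C5 is a triple bond on the left and a double bond on the right. The formal charges on N2 and O8 are gone. The one group that changes is the group on C5: a cyclopropyl ring in the cyclopropyl member, an ethyl group in the ethyl member. On both sides it is bonded directly to C5, an atom whose bonds change: an alkyne carbon on the left, and on the right a ring carbon that also holds O8 and the double bond to C7.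

The structures of reactants and products were optimised once, at B3LYP-D3(BJ)/def2-SVP, and both levels use them; neither the kind of energy nor the medium changes: each number is an electronic reaction energy in the gas phase; lower means more negative or less positive, and a lower member is named only where the two differ by more than 1.0 kcal/mol; a reaction energy is, for both members, the difference between the separate, relaxed molecules of the two sides, left-hand side subtracted from right-hand side.

Taken at B3LYP/def2-SVP, the reaction energy is -42.7 kcal/mol in the cyclopropyl member's case and -43.8 kcal/mol in the ethyl member's; the two differ by 1.1 kcal/mol, with the ethyl member the lower.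

At B3LYP-D3(BJ)/def2-SVP the reaction energy of the cyclopropyl member is -49.5 kcal/mol and that of the ethyl member -50.5 kcal/mol: too close to call, the difference being 1.0 kcal/mol.

The difference, the ethyl member's reaction energy less the cyclopropyl member's, is what a formal exchange would cost or give: the ethyl member's reaction forwards together with the cyclopropyl member's backwards.

The step from B3LYP/def2-SVP to B3LYP-D3(BJ)/def2-SVP changes the reaction energy of the cyclopropyl member by -6.8 kcal/mol and that of the ethyl member by -6.7 kcal/mol; the difference was -1.1 kcal/mol and becomes -1.0 kcal/mol: a change of 0.1 kcal/mol.

The count for this class covers 482 pairs built from 461 reactions: one reaction energy shifts by 6.6 kcal/mol and a pair's difference by 0.6 kcal/mol (median sizes); in eight pairs out of ten the difference changes by 1.2 kcal/mol at most; of 345 pairs with a lower member at B3LYP/def2-SVP, that member is still the lower at B3LYP-D3(BJ)/def2-SVP in 291, the other one in 1, and the call is too close in 53; this pair is one of the pairs counted for the class.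

If a pair is a new one of this class, the difference at B3LYP/def2-SVP is kept as the estimate at B3LYP-D3(BJ)/def2-SVP, with 1.2 kcal/mol either way covering eight cases out of ten; the lower member stays the lower in 291 of 345 pairs that can be ranked; one reaction energy alone shifts by 6.6 kcal/mol in the median, at least double the 0.6 kcal/mol of a difference; the counts compare one setting with the other and give no verdict on either level.

Held against that rule, this pair's difference changes by 0.1 kcal/mol, within the rule's 1.2 kcal/mol; at B3LYP/def2-SVP the lower reaction energy belongs to the ethyl member; at B3LYP-D3(BJ)/def2-SVP the call is too close.

How often such an estimate holds was counted on some computed cases of the class; for further cases it may hold less often.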